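Exam question: in the reaction `CC[N:1]=[N+:6]=[N-:7].C[C:3]1=[C:2](C)C(=O)OC1=O>>CC[N:1]1[N:6]=[N:7][C@:2]2(C)C(=O)OC(=O)[C@:3]12C`, which bonds change, and how high is the barrier?

At the saddle point the bonds change in a ring of five atoms: N1, N6 and N7 of the azide, and C2 and C3 of the anhydride. N1 is the nitrogen that carries the ethyl group, N6 is the central nitrogen of the chain, and N7 is its free end. C2 and C3 are the two carbons of the carbon-carbon double bond in `C[C:3]1=[C:2](C)C(=O)OC1=O`. Each of them bears a methyl group and a carbonyl carbon, and the two carbonyl carbons are linked through an oxygen, so C2, C3, both carbonyl carbons and that oxygen make up a five-membered ring.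

Two bonds form, N1-C3 and N7-C2, and each end of the azide chain is joined to one carbon of the double bond. C2 and C3 carry identical groups, so the opposite pairing of the atoms leads to the same constitution. C3-C2 drops to a single bond. N1-N6 drops to a single bond as well. N6-N7 is drawn as a double bond on both sides of the arrow. The carbonyl groups, the ring oxygen, the methyl groups and the ethyl group take no part in the bond changes as drawn.

In `CC[N:1]1[N:6]=[N:7][C@:2]2(C)C(=O)OC(=O)[C@:3]12C`, N1 holds the ethyl group, N6 and C3, all by single bonds, and N7 is bonded to C2. C2 and C3 each hold a methyl group, a carbonyl carbon, a nitrogen and each other. The new five-membered ring of N1, N6, N7, C2 and C3 shares C3-C2 with the anhydride ring, so the product is a fused bicycle.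

How high is the barrier of this step?

Each number in a solvent rests on single points at the gas-phase geometries, in electronic energy at B3LYP-D3(BJ)/def2-SVP, and is set against the gas phase; the barrier is counted from the complex of the two partners; up to 0.5 kcal/mol counts as about the same. For this step the calculation gives a barrier of 20.8 kcal/mol in the gas phase. Acetonitrile lowers the barrier by 0.9 kcal/mol in the conductor-like model and lowers it by 1.1 kcal/mol in SMD. Toluene lowers the barrier by 0.5 kcal/mol in the conductor-like model and lowers it by 0.6 kcal/mol in SMD: the first counts as about the same as in the gas phase. In the conductor-like model the barrier comes out about the same in acetonitrile and in toluene: 0.4 kcal/mol apart. Charges are IAO charges. The labelled atoms are N1, N6 and N7 of the azide chain and C2 and C3 of the double bond, and at them N1-C3 and N7-C2 form, N1-N6 and C3-C2 each drop to a single bond, and N6-N7 changes in its computed bond order. Signs aside, the labelled atoms bear 0.31 e less charge at the transition state than at the reactant end of the path. In every 100 steps computed alike whose labelled atoms bear over 0.10 e less charge, signs aside, at the transition state, acetonitrile in the conductor-like model lowers the barrier in 30, raises it in 35 and leaves it about the same in 35: this step belongs to the 30 with the lower barrier; in SMD acetonitrile lowers this step's barrier.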